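`C#[C:4][CH:3](C)[N:1](C)[C:7](C)=O`

Student: Which bonds change when this amide comes apart, and how far can its barrier guide me on a further step of its kind?

Tutor: Begin with the ring of four reacting atoms at the saddle point, C3, N1, C7 and C4, and read them off the reaction `C#[C:4][CH:3](C)[N:1](C)[C:7](C)=O>>C/[N:1]=[CH:3]\C.C#[C:4][C:7](C)=O`. A carbon-carbon bond forms, a carbon-carbon bond breaks, a carbon-nitrogen bond breaks and a carbon-nitrogen single bond becomes a double bond: this pattern the step shares with the other members of its class, steps that start from one molecule, all from two public data sets, all recomputed at one level. Of a structure only the changing bonds, and which of them have an atom in common, decide on membership; 10 non-hydrogen atoms is the largest member's size.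

Now take the atoms one at a time in the reactant, the amide `C#[C:4][CH:3](C)[N:1](C)[C:7](C)=O`. N1 is the amide nitrogen, and it bears three carbons: a methyl group, the carbonyl carbon C7 and the chain carbon C3. C3 bears a hydrogen, a methyl group and the alkyne carbon C4. C7 bears the carbonyl oxygen and a methyl group. C4 is the inner carbon of a terminal alkyne, joined by a triple bond to a carbon that bears one hydrogen.

In this one step, C3-C4 breaks, N1-C7 breaks, C7-C4 forms, and C3-N1 rises to a double bond. Two molecules leave the step. One is the imine `C/[CH:3]=[N:1]\C`, where C3 now bears a hydrogen, a methyl group and the double bond to N1, and N1 bears that double bond and a methyl group. The other is the ynone `C#[C:4][C:7](C)=O`, where the carbonyl carbon C7 now bears the alkyne carbon C4 in place of nitrogen.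

The two barriers are taken from the minimum at the reactant end of the path; one level serves throughout, B3LYP-D3(BJ)/def2-SVP, for geometries and harmonic frequencies too; free energies are for an ideal gas at 1 atm, 298.15 K; in this class one molecule passes through the saddle point. Three terms lead from the electronic barrier to the free energy of activation: zero-point energy, thermal enthalpy, and minus the temperature times the entropy, each as a change. In free energy the barrier of this step reads 75.9 kcal/mol, in electronic energy 79.1 kcal/mol: they differ by the correction, -3.2 kcal/mol. -0.5 kcal/mol is the entropy term by itself: translation and nearly all rotation of the single molecule carry through to the saddle point unchanged. Over 151 counted steps of the class: a median correction of -3.0 kcal/mol, -4.1 kcal/mol to -1.5 kcal/mol for four in five; this step's correction lies inside that range. Taking 3.0 kcal/mol off the electronic barrier of each of these steps gave the one in free energy to within 1.5 kcal/mol in at least four cases in five: the margin to keep. Tried on this step: 79.1 kcal/mol with 3.0 kcal/mol taken off comes to 76.1 kcal/mol; the calculation gives 75.9 kcal/mol: 0.2 kcal/mol off, inside the margin.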